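`N#C[C:3]([CH:9]=[CH2:5])=[CH2:8].C[C:1](c1ccccc1)=[S:2]`

Notes to self, reacting atoms first: on the diene a cyano group sits on the inner carbon C3, and the two ends, C5 and C8, are methylene ends; in the partner, C1 carries a methyl group and a phenyl group and is double-bonded to the sulfur S2. The whole step as drawn: `N#C[C:3]([CH:9]=[CH2:5])=[CH2:8].C[C:1](c1ccccc1)=[S:2]>>C[C@@:1]1(c2ccccc2)[CH2:5][CH:9]=[C:3](C#N)[CH2:8][S:2]1`. As drawn, from left to right, this step is a hetero-Diels-Alder reaction of a diene with a thiocarbonyl compound.

Left side, two molecules. The diene is a chain of four carbons, C8, C3, C9 and C5, with the double bonds C3-C8 and C5-C9 on either side of the single bond C9-C3. C9 carries one hydrogen, and C5 and C8 carry two each. The partner brings the double bond C1-S2. Right side, one molecule: a six-membered ring of five carbons and one sulfur, running C1, C5, C9, C3, C8, S2.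

Two bonds form. C5-C1 forms between C5, the end attached to C9, and the carbon of the partner. C8-S2 forms between C8, the end attached to the cyano-bearing C3, and the sulfur. C1-S2 drops to a single bond. C3-C8 drops to a single bond. C5-C9 drops to a single bond. C9-C3 rises to a double bond, the one double bond of the new ring. No pair of atoms bonded on the left is apart on the right.

C1 has four different neighbours in the product, methyl, phenyl, C5 and S2, and it is drawn with one configuration. C3 stands across the ring from C1, three bonds away in either direction.

The energies are electronic, in the gas phase; the two levels differ in how the energy is computed, not in the structures: the geometries are those of B3LYP-D3(BJ)/def2-SVP; reaction energies are differences between the separate, relaxed molecules of the two sides. This step's reaction energy reads -36.6 kcal/mol at B3LYP-D3(BJ)/def2-SVP and -31.5 kcal/mol at B3LYP-D3(BJ)/def2-TZVP: a shift of +5.1 kcal/mol. Over 160 counted steps of this class, the same change of level shifts the reaction energy by +5.4 kcal/mol in the median, by +4.4 kcal/mol to +6.3 kcal/mol in eight of ten; this step is among those counted and lies inside that span. As to a further step of the class, the estimate of the reaction energy at B3LYP-D3(BJ)/def2-TZVP is the value at B3LYP-D3(BJ)/def2-SVP plus 5.4 kcal/mol, with a margin of 1.0 kcal/mol, that span's farthest reach from its median; what the margin covers is the shift's spread among the counted steps, not the error of either level. Applied to this step, the rule turns -36.6 kcal/mol into -31.2 kcal/mol (plus 5.4 kcal/mol), against -31.5 kcal/mol at B3LYP-D3(BJ)/def2-TZVP; the difference, 0.3 kcal/mol, is inside the margin; the rule aside, 5.1 kcal/mol separates the value at B3LYP-D3(BJ)/def2-SVP from the value at B3LYP-D3(BJ)/def2-TZVP. With the geometries unchanged, a better level, ωB97M-V/def2-TZVP, gives this step a reaction energy of -40.1 kcal/mol.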